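`N#CC[C@:5]1([F:4])[N:8]=[N:6]1>>N#CC[C:5][F:4].[N:8]#[N:6]`

`COC(C[C@@:5]1([F:4])[N:8]=[N:6]1)OC>>COC(C[C:5][F:4])OC.[N:8]#[N:6]`

The two reactions drawn here belong to one class: read from left to right, each is a loss of dinitrogen from a diazirine to a carbene.

Common to both reactions is the three-membered ring of C5, N6 and N8, in which N6 and N8 are joined by a double bond and each is bonded to C5. C5 carries four bonds: to N6, to N8, to the fluorine F4 and to a methylene carbon outside the ring. In the cyano member and the dimethoxymethyl member, C5-N8 and C5-N6 break as drawn, and no bond forms between atoms that were apart. N8-N6 is a double bond on the left and a triple bond on the right. F4 stays on C5. The one group changed is the substituent on the methylene carbon: in the cyano member, that carbon bears a cyano group, a carbon triple-bonded to a nitrogen; in the dimethoxymethyl member, it bears a carbon with one hydrogen and two methoxy groups. This group stands on no atom that loses a bond, but on an atom next to one: the methylene carbon lies between it and C5. The products of each reaction are dinitrogen, made of N8 and N6, and a carbene whose carbon C5 holds two bonds, one to F4 and one to the methylene carbon.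

Both members' barriers are counted from the reactant at its lowest located minimum; a gap is called only where it is larger than 1.0 kcal/mol; all barriers here are electronic energies in the gas phase; the energies at both levels rest on the geometries optimised at B3LYP-D3(BJ)/def2-SVP. At B3LYP-D3(BJ)/def2-SVP the barrier is 36.3 kcal/mol for the cyano member and 36.9 kcal/mol for the dimethoxymethyl member; the gap, 0.6 kcal/mol, is too close to call. The cyano member comes to a barrier of 36.7 kcal/mol at ωB97M-V/def2-TZVP, the dimethoxymethyl member to one of 38.0 kcal/mol; the cyano member's is the lower by 1.3 kcal/mol. The change from B3LYP-D3(BJ)/def2-SVP to ωB97M-V/def2-TZVP moves the cyano member's barrier by +0.4 kcal/mol and the dimethoxymethyl member's by +1.1 kcal/mol; the gap between the two, counted as the dimethoxymethyl member's barrier less the cyano member's, changes from +0.6 kcal/mol to +1.3 kcal/mol, by 0.7 kcal/mol. Over 102 counted pairs, made of 78 reactions of this class, barriers move by 0.6 kcal/mol in the median, gaps by 0.6 kcal/mol, each taken without its sign; in eight of ten pairs the gap moves by 1.2 kcal/mol at most; 60 of the pairs have a gap that is called at B3LYP-D3(BJ)/def2-SVP: at ωB97M-V/def2-TZVP the order is kept in 58 of these, turned round in none and too close to call in 2; the count takes in this pair too. With a further pair of the class in view, the gap at B3LYP-D3(BJ)/def2-SVP carries over to ωB97M-V/def2-TZVP as it is, within 1.2 kcal/mol in eight cases of ten; a barrier by itself moves by 0.6 kcal/mol in the median, no further than a gap (0.6 kcal/mol); what is counted is what the change of level does to a pair's gap, not the error of either level. For this pair the gap's move is 0.7 kcal/mol: within the 1.2 kcal/mol that covers eight cases of ten; and an order that cannot be called at B3LYP-D3(BJ)/def2-SVP is called at ωB97M-V/def2-TZVP: the lower barrier is the cyano member's.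

How often such an estimate holds was counted on some computed cases of the class; for further cases it may hold less often.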